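In `C[C:6](C)=[CH:3][C:5](O)=[C:7]=O` the atom C6 carries two methyl groups and C3 carries a single hydrogen, while C5 bears a hydroxy group and C7 is the central carbon of a ketene unit, doubly bonded to both C5 and its oxygen. The partner `[CH2:2]=[CH2:8]` has two bare methylene ends, C2 and C8, and carries no substituent at all. The whole reaction is drawn as `C[C:6](C)=[CH:3][C:5](O)=[C:7]=O.[CH2:2]=[CH2:8]>>C[C:6]1(C)[CH2:8][CH2:2][C:7](=O)[C:5](O)=[CH:3]1`. In the first partner C6 is bonded to C3, C3 to C5 and C5 to C7, a chain of four carbons with a double bond at each end. Two bonds form, C6-C8 and C2-C7, and they tie the ends of that chain to the two methylene ends. C8-C2 drops to a single bond, C5-C7 drops to a single bond and C6-C3 drops to a single bond, while C5-C3 rises to a double bond. The drawn product `C[C:6]1(C)[CH:3]=[C:5](O)[C:7](=O)[CH2:2][CH2:8]1` is a six-membered ring. Its carbonyl group sits on C7, the hydroxy group stays on C5 and the two methyl groups stay on C6.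

The forecaster reasoned that C7 would be the reactive end of the four-carbon chain. It thought the ketene carbon would be strongly electrophilic and open to the incoming carbon. The forecaster assumed that the hydroxy group on C5 would push electron density toward C7 and that the carbonyl oxygen would pull it away again. The forecaster inferred that the second partner would bring no polarising group, so that any difference between the two ends would have to come from the ketene partner. The forecaster argued that the two methyl groups on C6 would make bonding there costly. C2-C7 should therefore change before C6-C8. The forecaster pictured a path in two stages through a single transition state, with C6-C8 forming only beyond the saddle point. The forecaster judged that the ketene carbon would lower the barrier and that the methyl groups on C6 would raise it. It expected the transition state to stand midway between complex and product, a central position.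

What follows is electronic energy at B3LYP-D3(BJ)/def2-SVP in the gas phase wherever nothing else is named, with each barrier counted from the complex of the two partners. The bond orders are of Wiberg's kind, in the IAO basis. Each new bond has a distance and a bond order to read along the path. Near the reactant end, attention goes to the two carbon pairs that will bond. At 1% of the stretch of the path in which the bonds change the electronic energy at B3LYP-D3(BJ)/def2-SVP in the gas phase is 8.2 kcal/mol above the complex of the two partners, with C6-C8 at 2.70 Å (bond order 0.05), C2-C7 at 2.61 Å (0.06).

Where on the path does the transition state lie? The transition state comes at 36% of the stretch of the path in which the bonds change. The blind forecast that the transition state would be central does not hold: judged by how far the bond changes have come, the transition state is early. The climb to this saddle point comes out as a 16.0 kcal/mol barrier in electronic energy above the complex of the two partners at B3LYP-D3(BJ)/def2-SVP in the gas phase. Beside it stands a 22.6 kcal/mol barrier in electronic energy above the complex of the two partners at ωB97M-V/def2-TZVP//B3LYP-D3(BJ)/def2-SVP in the gas phase. For the height of the climb, the blind forecast of 23.0 kcal/mol for the barrier in electronic energy above the complex of the two partners at B3LYP-D3(BJ)/def2-SVP in the gas phase was 7.0 kcal/mol too high.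

Do the two new bonds change together or one after the other? C2-C7 is half changed at 49% of the stretch of the path in which the bonds change, and C6-C8 is half changed at 52% of that stretch. The blind forecast that C2-C7 would change before C6-C8 along the path stays open: the calculation does not settle it. Concerning the form of the path, the forecast that the path would run in two stages does not hold: along the path the bonds change in one stage.

Past the saddle point, the same two carbon pairs are the place to look once more. At 76% of the stretch of the path in which the bonds change the electronic energy at B3LYP-D3(BJ)/def2-SVP in the gas phase is 10.6 kcal/mol below the complex of the two partners, with C6-C8 at 1.98 Å (bond order 0.79), C2-C7 at 1.80 Å (0.81). The point at 76% of that stretch is not the path's end: its energy stands 49.6 kcal/mol above the minimum at the product end of the path. The calculation finds a reaction energy in electronic energy between the minima at the two ends of the path at B3LYP-D3(BJ)/def2-SVP in the gas phase that comes to -60.2 kcal/mol.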